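`CN1[CH2:1][C:5](Br)=[C:2](C)[CH2:4]1`

Notes to self on one elimination, and on what "the barrier" means for it. Start with the ring as drawn: five atoms, one of them a nitrogen that carries a methyl group. The nitrogen has two ring neighbours, C1 and C4, and each is a methylene carbon. Next to C1 sits C5, which bears the bromine. Next to C4 sits C2, which bears a methyl group. C5 and C2 share the one double bond of the ring. Both hydrogens that leave therefore sit on carbons attached to the nitrogen.

The step is `CN1[CH2:1][C:5](Br)=[C:2](C)[CH2:4]1>>Cn1[cH:1][c:5](Br)[c:2](C)[cH:4]1.[H][H]`. The step drawn here, read from left to right, is a loss of dihydrogen from a five-membered ring (a 1,4-elimination across the ring).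

Reading the drawing: H1-C1 breaks, C4-H4 breaks, and H1-H4 forms, so one molecule of dihydrogen departs. C1-C5 rises to a double bond, C2-C4 rises to a double bond, and C5-C2 drops to a single bond. The ring keeps its five atoms and ends up as a pyrrole.

Questions for this step. How high is the saddle point? From which starting point is that height counted? How does the number move when the geometries stay fixed and the level of theory changes, and when a continuum solvent enters? Where does the step end, in energy, relative to where it began?

Energies are given in electronic energy at ωB97M-V/def2-TZVP//B3LYP-D3(BJ)/def2-SVP in the gas phase, unless something else is named, and a barrier is counted from the reactant at its lowest located minimum. On that convention, the calculation places the saddle point at a barrier of 50.1 kcal/mol in electronic energy above the reactant at its lowest located minimum at ωB97M-V/def2-TZVP//B3LYP-D3(BJ)/def2-SVP in the gas phase.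

The reactant is a single molecule, so the choice of zero is a choice between minima. A second starting point is the minimum at the reactant end of the path. Counted from there, the step has a barrier of 50.1 kcal/mol in electronic energy above the minimum at the reactant end of the path at ωB97M-V/def2-TZVP//B3LYP-D3(BJ)/def2-SVP in the gas phase.

Now keep the geometries and swap the level. Side by side, the barrier in electronic energy above the reactant at its lowest located minimum in the gas phase, always with the saddle point and the minima on both sides as optimised at B3LYP-D3(BJ)/def2-SVP, comes to 47.5 kcal/mol at B3LYP-D3(BJ)/def2-SVP, 50.4 kcal/mol at B3LYP-D3(BJ)/6-31G(d), 48.5 kcal/mol at B3LYP-D3(BJ)/def2-TZVP and 50.1 kcal/mol at ωB97M-V/def2-TZVP.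

Two of these can also be read as shifts against the level of the geometries. Set against B3LYP-D3(BJ)/def2-SVP, B3LYP-D3(BJ)/6-31G(d)//B3LYP-D3(BJ)/def2-SVP raises the barrier, counted from the reactant at its lowest located minimum, by 2.9 kcal/mol, both in electronic energy in the gas phase. The other shift runs like this: set against B3LYP-D3(BJ)/def2-SVP, B3LYP-D3(BJ)/def2-TZVP//B3LYP-D3(BJ)/def2-SVP moves the barrier, counted from the reactant at its lowest located minimum, by 1.0 kcal/mol, which counts as about the same, both in electronic energy in the gas phase.

Continuum solvent comes last, with two solvents and two models for each. For the first solvent, going from the gas phase to a conductor-like polarizable continuum model of acetonitrile at B3LYP-D3(BJ)/def2-SVP, in electronic energy, lowers the barrier, counted from the reactant at its lowest located minimum, by 1.1 kcal/mol, and going from the gas phase to the SMD (solvation model based on density) continuum model of acetonitrile at B3LYP-D3(BJ)/def2-SVP, in electronic energy, moves the barrier, counted from the reactant at its lowest located minimum, by 0.9 kcal/mol, which counts as about the same. For the second solvent, going from the gas phase to a conductor-like polarizable continuum model of toluene at B3LYP-D3(BJ)/def2-SVP, in electronic energy, moves the barrier, counted from the reactant at its lowest located minimum, by 0.6 kcal/mol, which counts as about the same, and going from the gas phase to the SMD (solvation model based on density) continuum model of toluene at B3LYP-D3(BJ)/def2-SVP, in electronic energy, moves the barrier, counted from the reactant at its lowest located minimum, by 0.2 kcal/mol, which counts as about the same.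

That leaves the end of the path, with the pyrrole and dihydrogen formed.

The step has a 7.9 kcal/mol reaction energy in electronic energy between the minima at the two ends of the path at ωB97M-V/def2-TZVP//B3LYP-D3(BJ)/def2-SVP in the gas phase.

It also has a 6.2 kcal/mol reaction energy in electronic energy between the minima at the two ends of the path at B3LYP-D3(BJ)/def2-SVP in the gas phase.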